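Which bonds have to be made, and which broken, on the way through `CO[C:9][O:3]C.CS(=O)(=O)[C:7](C)=[CH2:1]>>CO[C:9]1([O:3]C)[CH2:1][C@@:7]1(C)S(C)(=O)=O`?

The step drawn here, read from left to right, is an addition of a singlet carbene to an alkene (cyclopropanation).

Two bonds form, C9-C1 and C9-C7, and both belong to the same atom, C9. C1 and C7 are bonded on both sides of the arrow: C1-C7 drops to a single bond. No pair of atoms loses its connection altogether.

What is the carbene? It is dimethoxycarbene, `CO[C:9][O:3]C`. C9 has two bonded neighbours, both of them oxygen atoms, one being O3, and each oxygen carries a methyl group. C9 bears no hydrogen.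

What is the alkene? It is `[CH2:1]=[C:7](C)S(C)(=O)=O`, a propene with a methylsulfonyl group on its central carbon. C1 is the methylene end, with two hydrogens. C7 carries a methyl group and the sulfur of the methylsulfonyl group, and it bears no hydrogen.

What stands on the product side? One molecule, `CO[C:9]1([O:3]C)[CH2:1][C@@:7]1(C)S(C)(=O)=O`, a cyclopropane. Its ring has three carbons. C9 has four neighbours here: O3, the other methoxy oxygen, C1 and C7. C7 has four different neighbours and is drawn with one configuration.

The comparison is of electronic energies in the gas phase; each reaction energy is taken between the separate, relaxed molecules of the two sides; one set of geometries, optimised at B3LYP-D3(BJ)/def2-SVP, serves both levels. This step's reaction energy is -36.7 kcal/mol at B3LYP/def2-SVP and -45.1 kcal/mol at B3LYP-D3(BJ)/def2-SVP; the shift is -8.4 kcal/mol. Over 153 counted steps of this class, the median shift is -4.2 kcal/mol, with eight of ten between -7.0 kcal/mol and -3.4 kcal/mol; this step is among those counted and lies under that span. For a further step of this class, the reaction energy at B3LYP-D3(BJ)/def2-SVP is estimated as the one at B3LYP/def2-SVP less 4.2 kcal/mol, allowing 2.8 kcal/mol, as far as that span reaches from the median; the margin tells how well the one level can stand in for the other in this class, not how accurate either is; in this class the margin exceeds half of the median shift (2.8 kcal/mol against 4.2 kcal/mol): eight of ten counted steps shift the same way, by anything from -7.0 kcal/mol to -3.4 kcal/mol, so the rule gives the direction rather than the size. On this step: -36.7 kcal/mol less 4.2 kcal/mol gives -40.9 kcal/mol; at B3LYP-D3(BJ)/def2-SVP the calculation gives -45.1 kcal/mol; the difference, 4.2 kcal/mol, is outside the margin; if the 4.2 kcal/mol is left out, the gap comes to 8.4 kcal/mol.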